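`CN(C)C[CH:9](N)[CH2:6][OH:3]`

Let us start with the reactant as drawn, and keep your eye on two neighbouring carbons. C9 carries an amino group and a methylene group that leads on to a dimethylamino group. C6 stands right beside it: this carbon carries the hydroxyl oxygen O3 and two hydrogens, one of them named H6. Here is the reaction as drawn: `CN(C)C[CH:9](N)[CH2:6][OH:3]>>[H]/[O+:3]=[C-:6]\[H].CN(C)C[CH2:9]N`.

What has to happen? Compare the two sides, atom by atom. On the right, C9 and C6 stand in different molecules, so C9-C6 breaks. Where is H6? It sits on C6 on the left and on C9 on the right, so C6-H6 breaks and C9-H6 forms. The amino group on C9 and the dimethylamino group appear unchanged in `CN(C)CCN`. The other molecule, `[H]/[C-:6]=[O+:3]\[H]`, holds C6 and O3, each with one hydrogen, and it is drawn with a minus charge on C6 and a plus charge on O3. C6-O3 rises to a double bond. You can count it up from the drawing: two bonds break, one forms, and one changes its order.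

That leaves you two questions to carry along the path. Where does the transition state lie? And do these bonds change together or one after the other?

Two conventions come in here. For everything that comes, the level is B3LYP-D3(BJ)/def2-SVP in the gas phase and the energies are given in electronic energy, unless something else is named; a barrier is counted from the minimum at the reactant end of the path. Also, the bond orders are of Wiberg's kind, in the IAO basis.

Now watch H6 and the two carbons C9 and C6. At 3% of the stretch of the path in which the bonds change the electronic energy at B3LYP-D3(BJ)/def2-SVP in the gas phase is 33.1 kcal/mol above the minimum at the reactant end of the path, with C9-H6 at 2.36 Å (bond order 0.00), C6-H6 at 1.10 Å (0.96), C9-C6 at 2.07 Å (0.80).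

Next, the saddle point. Which atoms make up its core? The calculation has C9, C6 and H6 in a ring of three atoms, with C6-O3 outside it. And where does it sit? The transition state lies at 43% of the stretch of the path in which the bonds change, and judged by how far the bond changes have come, the transition state is central.

How high is it? The climb comes out as a barrier of 82.2 kcal/mol in electronic energy above the minimum at the reactant end of the path at B3LYP-D3(BJ)/def2-SVP in the gas phase. Beside that stands a barrier of 88.1 kcal/mol in electronic energy above the minimum at the reactant end of the path at ωB97M-V/def2-TZVP//B3LYP-D3(BJ)/def2-SVP in the gas phase.

What about the second question? Take the three bonds one by one and look for the midpoint of each change. C9-C6 reaches half of its change at 42% of the stretch of the path in which the bonds change, C6-H6 reaches half of its change at 46% of that stretch, and C9-H6 reaches half of its change at 47% of that stretch. Along the path the bonds change in one stage.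

Now go on along the path and look once more at H6 and its two carbons. At 74% of the stretch of the path in which the bonds change the electronic energy at B3LYP-D3(BJ)/def2-SVP in the gas phase is 73.4 kcal/mol above the minimum at the reactant end of the path, with C9-H6 at 1.12 Å (bond order 0.81), C6-H6 at 1.70 Å (0.14), C9-C6 at 2.59 Å (0.11).

The point at 74% of that stretch is not the path's end: its energy stands 9.9 kcal/mol above the minimum at the product end of the path. The step as a whole carries a 63.5 kcal/mol reaction energy in electronic energy between the minima at the two ends of the path at B3LYP-D3(BJ)/def2-SVP in the gas phase.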